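The forecaster saw the drawn structures, the list of bonds that change, the level and the medium. It saw no energy, no length and no bond order from the calculation.

What do the structures themselves say? The reactant is `C=[C:5](/[C:3](O)=[CH:1]\N)[CH2:4][NH2:8]`. H8 sits on N8, N8 is joined to C4, and C4 hangs on C5. C5 is bonded to C3, which carries the hydroxy group, and C3 is double-bonded to C1, which carries an amino group. In the step C1-H8 forms, N8-H8 breaks and C4-C5 breaks. The products are `[NH:8]=[CH2:4]` and `C=[C:5]=[C:3](O)[CH2:1]N`. The reacting atoms H8, N8, C4, C5, C3 and C1 form a ring of six atoms at the transition state.

How high did the forecaster think the barrier would be? The forecaster reasoned that a plain carbon-carbon single bond has to be given up and that an amine nitrogen should be a poor giver of hydrogen. It reasoned that a cumulated diene and a simple imine would make costly products. The forecaster thought that the amino and hydroxy groups would make C1 ready to take the hydrogen (probably mistakenly in the case of the amino group, whose lone pair enriches C3 rather than C1), and it expected this to pull the barrier somewhat below that of a bare hydrocarbon.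

What geometry did it picture? The forecaster pictured the hydrogen roughly midway between N8 and C1. It expected the hydrogen to stay somewhat closer to the nitrogen than to the carbon. The forecaster judged that bond making and bond breaking would balance, so it expected a central transition state.

Now the energy, with its convention: barriers are counted from the minimum at the reactant end of the path; unless something else is named they are given in electronic energy, in the gas phase, at ωB97M-V/def2-TZVP//B3LYP-D3(BJ)/def2-SVP. For this fragmentation the calculation finds a barrier in electronic energy above the minimum at the reactant end of the path at ωB97M-V/def2-TZVP//B3LYP-D3(BJ)/def2-SVP in the gas phase that comes to 64.8 kcal/mol. On that height, the blind forecast of 34.0 kcal/mol for the barrier in electronic energy above the minimum at the reactant end of the path at ωB97M-V/def2-TZVP//B3LYP-D3(BJ)/def2-SVP in the gas phase came out 30.8 kcal/mol too low.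

Where does the hydrogen stand at the saddle point? The optimised structure has C1-H8 at 1.27 Å at the transition state. The forecast of 1.42 Å for C1-H8 came out 0.15 Å too long, which counts as a hit. On the side of the nitrogen the same structure shows N8-H8 at 1.45 Å. For this second distance, the forecast of 1.28 Å for N8-H8 came out 0.17 Å too short.

How far have the bonds come? A word on terms: by bond order is meant the Wiberg bond order in the IAO basis, by charge the IAO charge, at B3LYP-D3(BJ)/def2-SVP. Counted in this way, C1-H8 has made 61% of its change in bond order at the transition state, and N8-H8 has made 64% of its change in bond order. For the carbon-carbon bond, C4-C5 has made 56% of its change in bond order. As to the place of the saddle point along the path, the blind forecast that the transition state would be central does not hold: this is a late transition state.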